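`C[N:6]1[C:5](=[O:1])[C:7](=O)[C:2](Cl)=[C:9]1C1CCCC1`

Student: When people quote the barrier of this step, which number do they mean, given that one saddle point has so many?

Tutor: Let us start with the ring as drawn, before any energy. It has five atoms. N6 carries a methyl group, and C5 next to it is a carbonyl carbon bearing O1. C7, the other neighbour of C5, is a second carbonyl carbon, C2 bears chlorine, and C9 bears a cyclopentyl group and is bonded to N6. The step as drawn is `C[N:6]1[C:5](=[O:1])[C:7](=O)[C:2](Cl)=[C:9]1C1CCCC1>>C/[N:6]=[C:9](\C1CCCC1)[C:2](Cl)=[C:7]=O.[C-:5]#[O+:1]`. As drawn, from left to right, this step is a loss of carbon monoxide from a pyrrole-2,3-dione to an imidoylketene.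

Reading the two sides, N6-C5 and C5-C7 break, and C5 leaves with O1 as carbon monoxide. N6-C9 rises to a double bond, C7-C2 rises to a double bond, C5-O1 rises to a triple bond, and C2-C9 drops to a single bond.

What height might one expect from the structures alone? The forecaster reasoned that breaking two sigma bonds and losing the amide conjugation at C5 would count against the step. The very strong triple bond of the leaving carbon monoxide should count for it. The opening of a ring holding four trigonal centres should count for it as well. For the two sides, the forecaster reasoned that the ketene and the imine would not quite recover the two sigma bonds lost. It expected an uphill outcome in electronic energy.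

For what comes next, unless the sentence names something else, read every energy as electronic energy at ωB97M-V/def2-TZVP on geometries from B3LYP-D3(BJ)/def2-SVP in the gas phase and every barrier as measured from the reactant at its lowest located minimum. The saddle point stands at a barrier of 50.2 kcal/mol above the reactant at its lowest located minimum, in electronic energy at ωB97M-V/def2-TZVP//B3LYP-D3(BJ)/def2-SVP in the gas phase. The blind forecast of 37.0 kcal/mol for the barrier in electronic energy above the reactant at its lowest located minimum at ωB97M-V/def2-TZVP//B3LYP-D3(BJ)/def2-SVP in the gas phase was 13.2 kcal/mol too low.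

Now take the kinds of energy in turn. Next in line comes a barrier of 46.7 kcal/mol above the reactant at its lowest located minimum, in electronic energy with zero-point energy at ωB97M-V/def2-TZVP//B3LYP-D3(BJ)/def2-SVP in the gas phase. Enthalpy gives a barrier of 47.5 kcal/mol above the reactant at its lowest located minimum, in enthalpy at ωB97M-V/def2-TZVP//B3LYP-D3(BJ)/def2-SVP in the gas phase.

The free energy of activation is the free-energy difference between the saddle point and the reactant, the quantity that enters the rate of the step. Here the calculation has a barrier of 45.4 kcal/mol above the reactant at its lowest located minimum, in free energy (harmonic, 1 atm) at ωB97M-V/def2-TZVP//B3LYP-D3(BJ)/def2-SVP in the gas phase. The Grimme treatment of the low modes yields a barrier of 45.8 kcal/mol above the reactant at its lowest located minimum, in free energy (low modes after Grimme, 1 atm) at ωB97M-V/def2-TZVP//B3LYP-D3(BJ)/def2-SVP in the gas phase. The other standard state yields a barrier of 45.4 kcal/mol above the reactant at its lowest located minimum, in free energy (harmonic, 1 M) at ωB97M-V/def2-TZVP//B3LYP-D3(BJ)/def2-SVP in the gas phase. With both changes in place, the step has a barrier of 45.8 kcal/mol above the reactant at its lowest located minimum, in free energy (low modes after Grimme, 1 M) at ωB97M-V/def2-TZVP//B3LYP-D3(BJ)/def2-SVP in the gas phase.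

Now keep the structures and change the method. One set of structures, the saddle point and the minima on both sides as optimised at B3LYP-D3(BJ)/def2-SVP, gives a barrier in electronic energy above the reactant at its lowest located minimum in the gas phase of 52.7 kcal/mol at B3LYP-D3(BJ)/def2-SVP, 51.0 kcal/mol at B3LYP-D3(BJ)/6-31G(d), 57.3 kcal/mol at PBE0-D3(BJ)/def2-TZVP, 54.5 kcal/mol at ωB97X-D/6-311+G(d,p) and 50.2 kcal/mol at ωB97M-V/def2-TZVP. Set beside the level of the geometries, from B3LYP-D3(BJ)/def2-SVP to B3LYP-D3(BJ)/6-31G(d)//B3LYP-D3(BJ)/def2-SVP the barrier, counted from the reactant at its lowest located minimum, falls by 1.7 kcal/mol; both barriers are in electronic energy in the gas phase. Likewise, from B3LYP-D3(BJ)/def2-SVP to PBE0-D3(BJ)/def2-TZVP//B3LYP-D3(BJ)/def2-SVP the barrier, counted from the reactant at its lowest located minimum, rises by 4.6 kcal/mol; both barriers are in electronic energy in the gas phase. And from B3LYP-D3(BJ)/def2-SVP to ωB97X-D/6-311+G(d,p)//B3LYP-D3(BJ)/def2-SVP the barrier, counted from the reactant at its lowest located minimum, rises by 1.8 kcal/mol; both barriers are in electronic energy in the gas phase.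

Last, look at where the step leads. The path ends at a 36.6 kcal/mol reaction energy between the minima at the two ends of the path, in electronic energy at ωB97M-V/def2-TZVP//B3LYP-D3(BJ)/def2-SVP in the gas phase. The geometry's own method gives a 44.2 kcal/mol reaction energy between the minima at the two ends of the path, in electronic energy at B3LYP-D3(BJ)/def2-SVP in the gas phase. The products stand at a 38.9 kcal/mol reaction energy between the separate, relaxed molecules of the two sides, in electronic energy at ωB97M-V/def2-TZVP//B3LYP-D3(BJ)/def2-SVP in the gas phase. The blind forecast of 8.0 kcal/mol for the reaction energy in electronic energy between the separate, relaxed molecules of the two sides at ωB97M-V/def2-TZVP//B3LYP-D3(BJ)/def2-SVP in the gas phase was 30.9 kcal/mol too low.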